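How high is the barrier of the step `CC(=O)OCC[S:3][O:6][CH2:7][C:4]#[CH:1]>>CC(=O)OCC[S@:3]([CH:1]=[C:4]=[CH2:7])=[O:6]`, and what does its transition state look like?

The forecaster could see the structures, the bonds that change, the level and the medium; it could see no number of the calculation. As drawn, from left to right, this step is a [2,3]-sigmatropic rearrangement of a propargylic sulfenate to an allenyl sulfoxide.

The structures can be read as follows. In the reactant, S3 carries the chain with the ester group and is also bonded to O6. O6 is joined to the methylene carbon C7, C7 is joined to C4, and C4 is triple-bonded to the terminal carbon C1. In the product, S3 is bonded to C1 and doubly bonded to O6, while C1, C4 and C7 make up the allene unit. The new bond C1-S3 forms and C7-O6 breaks. Along the chain, C1-C4 drops to a double bond, C4-C7 rises to a double bond, and O6-S3 rises to a double bond. The ester group at the far end of the chain on sulfur is drawn alike on both sides. Counted through S3, O6, C7, C4 and C1, the reacting atoms form a ring of five atoms at the transition state.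

The forecaster reasoned that a weak sulfur-oxygen single bond would give way to a strong sulfur-oxygen double bond, so the step should be strongly downhill. It concluded that the transition state should resemble the reactant and be early. The breaking C7-O6 should be stretched only modestly at that point, and the forming C1-S3 should still be long. The forecaster expected the climb to that point to be an easy one.

The answer begins at the saddle point of this ring, which has a single imaginary frequency of 330i cm-1. C7-O6 makes up 72% of the stretching of the two forming and breaking bonds in the imaginary mode, and C1-S3 makes up 28% of the stretching of the two forming and breaking bonds in the imaginary mode.

The breaking bond begins the path with C7-O6 measuring 1.43 Å at the reactant end of the path. At the saddle point the optimised structure has C7-O6 measuring 1.87 Å at the transition state, and the forecast of 1.95 Å for C7-O6 came out 0.08 Å too long, which counts as a hit.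

For the forming bond, the path ends with C1-S3 measuring 1.84 Å at the product end of the path. The corresponding distance at the saddle point is C1-S3 measuring 2.33 Å at the transition state. The forecast of 2.45 Å for C1-S3 came out 0.12 Å too long, which counts as a hit.

The energies come next, and unless something else is named, an energy here is an electronic energy at ωB97M-V/def2-TZVP on geometries from B3LYP-D3(BJ)/def2-SVP in the gas phase, and a barrier is counted from the minimum at the reactant end of the path. For the step as a whole the calculation has a -3.6 kcal/mol reaction energy in electronic energy between the minima at the two ends of the path at ωB97M-V/def2-TZVP//B3LYP-D3(BJ)/def2-SVP in the gas phase. The climb comes out as a barrier of 24.1 kcal/mol in electronic energy above the minimum at the reactant end of the path at ωB97M-V/def2-TZVP//B3LYP-D3(BJ)/def2-SVP in the gas phase. The blind forecast of 17.0 kcal/mol for the barrier in electronic energy above the minimum at the reactant end of the path at ωB97M-V/def2-TZVP//B3LYP-D3(BJ)/def2-SVP in the gas phase came out 7.1 kcal/mol too low.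

What remains is the look of the transition state. For the state of the bonds and atoms at this point, charges are IAO charges and bond orders are Wiberg bond orders in the IAO basis, at B3LYP-D3(BJ)/def2-SVP. The sulfur-oxygen pair begins with 0.32 e on S3 at the reactant end of the path and -0.50 e on O6. At the saddle point the same pair carries 0.65 e on S3 at the transition state and -0.65 e on O6.

The two drawn bonds appear there as C1-S3 with a bond order of 0.38 and C7-O6 with a bond order of 0.50. The three remaining bonds of the ring stand as C4-C7 with a bond order of 1.39, C1-C4 with a bond order of 2.39 and O6-S3 with a bond order of 1.12. C1-S3 has made 47% of its change in bond order, and C7-O6 has made 48% of its change in bond order. For this pair of bonds the calculation reports a synchronicity of 0.99 at the transition state. The blind forecast that the transition state would be early does not hold: this is a central transition state.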